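The question is what the barrier of the step `O=[C:2]1[CH:9]=[C:8](Br)[C@@H:1]1F>>O=[C:2]=[CH:9]/[C:8](Br)=[CH:1]\F` comes to, and what that number stands for. The drawn reactant has a four-membered ring. C1 carries the fluorine and one hydrogen and is bonded to the carbonyl carbon C2. C8 carries the bromine and is bonded to C1 and C9. C9 carries one hydrogen and links C8 to C2. Across the arrow, C2-C1 breaks, C8-C1 rises to a double bond, C2-C9 rises to a double bond and C9-C8 drops to a single bond. The step drawn here, read from left to right, is an electrocyclic ring opening of a cyclobutenone to a vinylketene.

The forecaster reasoned that the fluorine would turn inward during the opening. It argued that the lone pairs of the fluorine would raise the barrier. The forecaster thought that the ketene would not be especially stable relative to the cyclic ketone. It expected the inward fluorine to add a penalty and the product to lie above the reactant.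

A number for the barrier needs a convention: barriers are counted from the reactant at its lowest located minimum; unless something else is named they are given in electronic energy, in the gas phase, at ωB97M-V/def2-TZVP//B3LYP-D3(BJ)/def2-SVP. The calculation gives a 35.0 kcal/mol barrier in electronic energy above the reactant at its lowest located minimum at ωB97M-V/def2-TZVP//B3LYP-D3(BJ)/def2-SVP in the gas phase. The blind forecast of 34.0 kcal/mol for the barrier in electronic energy above the reactant at its lowest located minimum at ωB97M-V/def2-TZVP//B3LYP-D3(BJ)/def2-SVP in the gas phase lies 1.0 kcal/mol under the calculated value and counts as a hit.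

What happens to this figure under other levels of theory? Keeping the structures of the saddle point and of the minima on both sides as B3LYP-D3(BJ)/def2-SVP gave them, the barrier in electronic energy above the reactant at its lowest located minimum in the gas phase is 30.6 kcal/mol at B3LYP-D3(BJ)/def2-SVP, 30.8 kcal/mol at B3LYP-D3(BJ)/6-31G(d), 29.7 kcal/mol at B3LYP-D3(BJ)/def2-TZVP, 33.0 kcal/mol at PBE0-D3(BJ)/def2-TZVP and 35.0 kcal/mol at ωB97M-V/def2-TZVP. A change of basis set alone is the first comparison. Set against B3LYP-D3(BJ)/def2-SVP, B3LYP-D3(BJ)/6-31G(d)//B3LYP-D3(BJ)/def2-SVP moves the barrier, counted from the reactant at its lowest located minimum, by 0.2 kcal/mol, which counts as about the same, both in electronic energy in the gas phase. A second basis set provides the next comparison. Set against B3LYP-D3(BJ)/def2-SVP, B3LYP-D3(BJ)/def2-TZVP//B3LYP-D3(BJ)/def2-SVP moves the barrier, counted from the reactant at its lowest located minimum, by 0.9 kcal/mol, which counts as about the same, both in electronic energy in the gas phase. A change of functional comes last. Set against B3LYP-D3(BJ)/def2-SVP, PBE0-D3(BJ)/def2-TZVP//B3LYP-D3(BJ)/def2-SVP raises the barrier, counted from the reactant at its lowest located minimum, by 2.4 kcal/mol, both in electronic energy in the gas phase.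

Where does the step lead? The path ends with a reaction energy of -1.3 kcal/mol in electronic energy between the minima at the two ends of the path at ωB97M-V/def2-TZVP//B3LYP-D3(BJ)/def2-SVP in the gas phase. The geometry's own level has a reaction energy of -4.6 kcal/mol in electronic energy between the minima at the two ends of the path at B3LYP-D3(BJ)/def2-SVP in the gas phase. The separated molecules show a reaction energy of -2.2 kcal/mol in electronic energy between the separate, relaxed molecules of the two sides at ωB97M-V/def2-TZVP//B3LYP-D3(BJ)/def2-SVP in the gas phase. The blind forecast of 8.0 kcal/mol for the reaction energy in electronic energy between the separate, relaxed molecules of the two sides at ωB97M-V/def2-TZVP//B3LYP-D3(BJ)/def2-SVP in the gas phase lies 10.2 kcal/mol over the calculated value.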